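`C1C[N+:3]([O-:5])=[CH:7]C1.C[C:2](C=O)=[CH2:9]`

Five atoms make up the ring of reacting atoms at the saddle point, C7, N3, O5, C9 and C2, and the step that closes it is drawn as `C1C[N+:3]([O-:5])=[CH:7]C1.C[C:2](C=O)=[CH2:9]>>C[C@@:2]1(C=O)[C@H:7]2CCC[N:3]2[O:5][CH2:9]1`.

The step drawn here, read from left to right, is a 1,3-dipolar cycloaddition of a nitrone to an alkene.

What must change in these structures? In `[O-:5][N+:3]1=[CH:7]CCC1`, N3 stands in a five-membered ring, carries O5 and is double-bonded to C7. In `[CH2:9]=[C:2](C)C=O`, C2 carries a methyl group and a formyl group and is double-bonded to the methylene end C9. Two bonds form, C7-C2 and O5-C9. C7-N3 drops to a single bond, and so does C2-C9. The formal charges on N3 and O5 are gone in the product, where a new five-membered ring shares the N3-C7 edge with the ring that was already there. C2 is now a ring carbon that still holds its methyl and formyl groups.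

Where do the structures of the path come from? The saddle point and the minima on both sides were optimised at B3LYP-D3(BJ)/def2-SVP in the gas phase, and the saddle point found there is exo, with the formyl C=O s-trans to the reacting C2-C9 double bond. Every other level in this text is a single point on those structures: the atoms stay where they are, and the energy is evaluated anew.

How high is the barrier at the level of the geometry, and what is the energy of the whole step? Unless something else is named, an energy here is an electronic energy at B3LYP-D3(BJ)/def2-SVP in the gas phase and a barrier is counted from the separated molecules. On that footing the calculation gives a 5.3 kcal/mol barrier in electronic energy above the separated molecules at B3LYP-D3(BJ)/def2-SVP in the gas phase. The drawn equation comes with a reaction energy of -21.2 kcal/mol in electronic energy between the separate, relaxed molecules of the two sides at B3LYP-D3(BJ)/def2-SVP in the gas phase.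

What does B3LYP/def2-SVP give on these structures? Its single points yield a 14.6 kcal/mol barrier in electronic energy above the separated molecules at B3LYP/def2-SVP//B3LYP-D3(BJ)/def2-SVP in the gas phase. For the two sides of the equation they yield a reaction energy of -12.8 kcal/mol in electronic energy between the separate, relaxed molecules of the two sides at B3LYP/def2-SVP//B3LYP-D3(BJ)/def2-SVP in the gas phase. With B3LYP-D3(BJ)/def2-SVP as the reference, B3LYP/def2-SVP//B3LYP-D3(BJ)/def2-SVP gives a barrier, counted from the separated molecules, that is 9.3 kcal/mol higher, in electronic energy in the gas phase.

Now the basis set stays and the functional is another one: what does ωB97X-D/def2-SVP give? Here the saddle point stands at a 6.5 kcal/mol barrier in electronic energy above the separated molecules at ωB97X-D/def2-SVP//B3LYP-D3(BJ)/def2-SVP in the gas phase. The equation comes with a reaction energy of -28.8 kcal/mol in electronic energy between the separate, relaxed molecules of the two sides at ωB97X-D/def2-SVP//B3LYP-D3(BJ)/def2-SVP in the gas phase. With B3LYP-D3(BJ)/def2-SVP as the reference, ωB97X-D/def2-SVP//B3LYP-D3(BJ)/def2-SVP gives a barrier, counted from the separated molecules, that is 1.2 kcal/mol higher, in electronic energy in the gas phase.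

What of a level that differs in both functional and basis set, ωB97M-V/def2-TZVP? The calculation arrives at a 9.0 kcal/mol barrier in electronic energy above the separated molecules at ωB97M-V/def2-TZVP//B3LYP-D3(BJ)/def2-SVP in the gas phase. Beside it stands a reaction energy of -26.4 kcal/mol in electronic energy between the separate, relaxed molecules of the two sides at ωB97M-V/def2-TZVP//B3LYP-D3(BJ)/def2-SVP in the gas phase. With B3LYP-D3(BJ)/def2-SVP as the reference, ωB97M-V/def2-TZVP//B3LYP-D3(BJ)/def2-SVP gives a barrier, counted from the separated molecules, that is 3.7 kcal/mol higher, in electronic energy in the gas phase.

One level remains, M06-2X/6-31G(d), with a functional and a basis set of its own. Its single points yield a 4.9 kcal/mol barrier in electronic energy above the separated molecules at M06-2X/6-31G(d)//B3LYP-D3(BJ)/def2-SVP in the gas phase. The equation comes with a reaction energy of -32.3 kcal/mol in electronic energy between the separate, relaxed molecules of the two sides at M06-2X/6-31G(d)//B3LYP-D3(BJ)/def2-SVP in the gas phase. With B3LYP-D3(BJ)/def2-SVP as the reference, M06-2X/6-31G(d)//B3LYP-D3(BJ)/def2-SVP moves the barrier, counted from the separated molecules, by no more than 0.4 kcal/mol, in electronic energy in the gas phase: the two values count as about the same.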